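Two bonds have to be made in this step, and you can pick them out of the drawing: `CC[C:6]#[N+:4][CH2-:9].CS/[CH:3]=[CH:1]/C>>CC[C:6]1=[N:4][CH2:9][C@H:1](C)[C@H:3]1SC`. C6-C3 forms and C9-C1 forms, and the drawing marks no bond as breaking. C3-C1 drops to a single bond, and C6-N4 drops from a triple to a double bond. The step drawn here, read from left to right, is a 1,3-dipolar cycloaddition of a nitrile ylide to an alkene. Partner A is `[CH2-:9][N+:4]#[C:6]CC`, which bears N4, C6 and C9, and partner B is `C/[CH:1]=[CH:3]/SC`, which bears C1 and C3.

What sits on the reacting atoms? Read it off the structures. C6 carries an ethyl group. C9 is a methylene end with a formal negative charge, bonded to the formally positive N4. On the other molecule, C3 carries the methylthio group and C1 a methyl group. The product is a ring of five atoms.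

That leaves you with some open questions. How long are the new contacts at the saddle point? Which of them has come further? Which partner gives electrons, what does it cost to bend each partner into shape, and how high is the climb?

Begin with the geometry. The optimised transition state has 2.43 Å for C6-C3 and 2.49 Å for C9-C1 at the transition state. Compare the end of the path, where you find a C6-C3 distance of 1.53 Å at the product end of the path and a C9-C1 distance of 1.55 Å.

How far has each bond come? You need a measure for that, and here bond orders are Wiberg bond orders in the IAO basis and charges are IAO charges, at B3LYP-D3(BJ)/def2-SVP. In the calculation, C6-C3 has made 22% of its change in bond order at the transition state, and C9-C1 has made 24% of its change in bond order. Which one has come further, then? C9-C1 and C6-C3 are about equally far along at the transition state. Now look at the bonds that were already there. The saddle point has a bond order of 1.66 for C3-C1 at the transition state and a bond order of 1.43 for C9-N4. Where between the two ends does this structure lie? The saddle point is early, and along the path the bonds change in one stage.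

Which way does charge move between the partners? Partner A has given up 0.14 e of charge at the transition state, and partner B has taken up 0.14 e of charge at the transition state.

Now you are ready for energies, and energies are given in free energy (harmonic, 1 atm) at ωB97M-V/def2-TZVP//B3LYP-D3(BJ)/def2-SVP in the gas phase and a barrier is counted from the complex of the two partners, unless something else is named. How high is the climb? For this step the calculation gives a barrier of 12.8 kcal/mol at ωB97M-V/def2-TZVP//B3LYP-D3(BJ)/def2-SVP in the gas phase, in free energy (harmonic, 1 atm), above the complex of the two partners.

What does bending each partner into shape cost? The electronic distortion energy of partner A at B3LYP-D3(BJ)/def2-SVP in the gas phase, 10.8 kcal/mol, is larger than that of partner B, 6.2 kcal/mol. Against that cost stands an electronic interaction energy of -14.2 kcal/mol between the two distorted partners at the transition state at B3LYP-D3(BJ)/def2-SVP in the gas phase.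

And where does the step end, once the ring is closed? The path finishes with a reaction energy of -63.3 kcal/mol at ωB97M-V/def2-TZVP//B3LYP-D3(BJ)/def2-SVP in the gas phase, in free energy (harmonic, 1 atm), between the minima at the two ends of the path.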